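In `O=[N+]([O-])c1ccc([C:4]2=[CH:6][C:2](=O)[C@H:3]2Cl)cc1` the carbonyl carbon C2 stands next to C3, and C3 carries the chlorine and one hydrogen. C4, the other ring neighbour of C3, carries the nitrophenyl group. C6 lies between C4 and C2 and carries one hydrogen. The ring of this molecule has four atoms.

What happens when this ring opens? C2-C3 breaks. C4-C3 rises to a double bond, C2-C6 rises to a double bond, and C6-C4 drops to a single bond. The oxygen stays on C2, the chlorine stays on C3 and the nitrophenyl group stays on C4, and a ketene end appears at C2. Two paths carry these same bond changes, and they go by the name of the alkene that each one ends in. The Z-alkene path is `O=[N+]([O-])c1ccc([C:4]2=[CH:6][C:2](=O)[C@H:3]2Cl)cc1>>O=[N+]([O-])c1ccc(/[C:4]([CH:6]=[C:2]=O)=[CH:3]\Cl)cc1` and the E-alkene path is `O=[N+]([O-])c1ccc([C:4]2=[CH:6][C:2](=O)[C@H:3]2Cl)cc1>>O=[N+]([O-])c1ccc(/[C:4]([CH:6]=[C:2]=O)=[CH:3]/Cl)cc1`. How far has C2-C3 come at each transition state? How high is each barrier, and which path does the calculation favour?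

Start with the Z-alkene path. At its saddle point, how long has C2-C3 become, and what share of its bond order has changed? As the measure for that share, by bond order is meant the Wiberg bond order in the IAO basis, at B3LYP-D3(BJ)/def2-SVP. The optimised structure has a C2-C3 distance of 2.10 Å at the Z-alkene transition state, and C2-C3 stands at 59% of its change in bond order.

The same questions go to the E-alkene path, which opens the same ring. Its saddle point has a C2-C3 distance of 2.15 Å at the E-alkene transition state, and C2-C3 stands at 60% of its change in bond order.

How high are the two saddle points? For the energies, the level is ωB97M-V/def2-TZVP//B3LYP-D3(BJ)/def2-SVP in the gas phase and the energies are given in electronic energy, unless something else is named; a barrier is counted from the reactant at its lowest located minimum. Both paths start from `O=C1C=C(c2ccc([N+](=O)[O-])cc2)[C@@H]1Cl`. In the calculation, from the Z-alkene path to the E-alkene path the barrier in electronic energy above the reactant at its lowest located minimum at ωB97M-V/def2-TZVP//B3LYP-D3(BJ)/def2-SVP in the gas phase goes up by 8.6 kcal/mol, from 25.9 kcal/mol to 34.5 kcal/mol.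

Which path comes out ahead of the other? Of the two, the Z-alkene path is favoured over the E-alkene path, of the paths computed.

What sets the two transition states apart? For the breaking bond, C2-C3 at the E-alkene transition state, 2.15 Å, is longer than that bond at the Z-alkene transition state, 2.10 Å. And how do the two compare in bond order? The share of its change in bond order that C2-C3 has made at the Z-alkene transition state, 59%, and that at the E-alkene transition state, 60%, are about the same.

Where on its path does each transition state stand? The Z-alkene transition state is central, and the E-alkene transition state is late.

And the two products? For these, the reaction energy in electronic energy between the separate, relaxed molecules of the two sides at ωB97M-V/def2-TZVP//B3LYP-D3(BJ)/def2-SVP in the gas phase on the E-alkene path, -0.5 kcal/mol, is lower than that on the Z-alkene path, 1.1 kcal/mol.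

A second pair of barriers comes from the geometry optimisation itself: the barrier in electronic energy above the reactant at its lowest located minimum at B3LYP-D3(BJ)/def2-SVP in the gas phase on the E-alkene path, 32.3 kcal/mol, is higher than that on the Z-alkene path, 23.0 kcal/mol.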